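What can be read off the drawings alone? The first partner, `C[NH:7][CH:8]1[O:5][CH:9]1C`, is a three-membered ring of C8, O5 and C9. C8 carries the methylamino nitrogen N7, and C9 carries a methyl group. The second partner, `O=[CH2:1]`, is a carbonyl carbon C1 with its hydrogen H1. The products are `C[CH2:9][CH:8]=[O:5]` and `C[NH:7][CH:1]=O`. Comparing the two sides gives the list of changes. C9-H1 forms and C1-N7 forms. C1-H1 breaks, N7-C8 breaks and C9-O5 breaks. The reacting atoms make up a ring of six at the transition state.

What would one expect without any number? The forecaster reasoned that N7 would attack C1 as the opening event. It thought that this addition would push H1 off C1 as a hydride. The forecaster judged C9 to be a reluctant taker of that hydride, so it expected the hydrogen transfer with ring opening to be the costly part. It therefore expected C1-H1 to give way before C9-H1 is made. The forecaster pictured a late transition state, and it expected a path in two stages, addition and then the hydrogen shift. The forecaster assumed that the ring opening and the amine attack would pay back part of the cost of the barrier.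

Before any of this can be tested, two conventions have to be known. On the energies: unless something else is named, an energy here is an electronic energy at B3LYP-D3(BJ)/def2-SVP in the gas phase, and a barrier is counted from the complex of the two partners. On the bonds: the bond orders are of Wiberg's kind, in the IAO basis.

Which bond of the five moves ahead of the others? As for the ring bond and the new bond to nitrogen, along the path C9-O5 changes before C1-N7. So the blind forecast that N7 would attack C1 as the opening event does not hold. On the two bonds to H1: the blind forecast that C1-H1 would change before C9-H1 along the path stays open: the calculation does not settle it.

Where on the path does the top lie? The calculation gives the answer that the transition state lies at 41% of the stretch of the path in which the bonds change. On the position: the blind forecast that the transition state would be late does not hold: judged by how far the bond changes have come, the transition state is early.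

What do the atoms look like a little beyond the top? The thing to look at there is the hydrogen H1 between its two carbons, and the state of the three-membered ring. The calculation finds that 49% into the stretch of the path in which the bonds change, the electronic energy at B3LYP-D3(BJ)/def2-SVP in the gas phase stands at 41.7 kcal/mol above the complex of the two partners; C9-H1 is 1.33 Å long (bond order 0.54), C1-N7 is 1.82 Å long (0.61), C1-H1 is 1.43 Å long (0.37), N7-C8 is 1.59 Å long (0.75), C9-O5 is 2.14 Å long (0.18).

Does the path pause anywhere between the two ends? On the shape of the path: the blind forecast that the path would run in two stages does not hold: the path has a single stage.

What remains to be done near the product end? The bond to watch now is the one from N7 to its old carbon, beside the one to its new carbon. The calculation finds that 98% into the stretch of the path in which the bonds change, the electronic energy at B3LYP-D3(BJ)/def2-SVP in the gas phase stands at -23.6 kcal/mol above the complex of the two partners; C9-H1 is 1.09 Å long (bond order 0.93), C1-N7 is 1.39 Å long (1.13), C1-H1 is 2.03 Å long (0.02), N7-C8 is 2.14 Å long (0.17), C9-O5 is 2.38 Å long (0.06).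

How high is the climb, then? The calculation gives a barrier of 46.3 kcal/mol in electronic energy above the complex of the two partners at B3LYP-D3(BJ)/def2-SVP in the gas phase. Does a second level on the same geometry say the same? It gives a barrier of 56.7 kcal/mol in electronic energy above the complex of the two partners at ωB97M-V/def2-TZVP//B3LYP-D3(BJ)/def2-SVP in the gas phase. On the height: the blind forecast of 38.0 kcal/mol for the barrier in electronic energy above the complex of the two partners at B3LYP-D3(BJ)/def2-SVP in the gas phase came out 8.3 kcal/mol too low.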